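`[H]/N=[CH:3]\[N:7](C)[C:5](=O)[CH:1]=C`

Four atoms make up the ring in which the bonds change: C1, C5, N7 and C3. Any claim about that ring starts from the drawing: `[H]/N=[CH:3]\[N:7](C)[C:5](=O)[CH:1]=C>>C[N:7]=[C:5]=O.[H]/N=[CH:3]\[CH:1]=C`. In the reactant N7 carries a methyl group and is joined to C3 and to C5. C3 carries a double bond to the second nitrogen, C5 is the carbonyl carbon, and C1 is the vinyl carbon attached to C5. One product keeps the methyl group, N7, C5 and the oxygen; in the other, C3 is bonded directly to C1. Comparing the two sides, C3-C1 forms, C5-C1 and N7-C3 break, and N7-C5 rises to a double bond.

That much the drawing settles, and a sceptic stops there. It names the bonds that differ and stays silent on their sequence and on the cost. The questions are plain. How high does the path climb? Where on it does the transition state lie? Do the bonds change together or one after the other? And does anything stop partway?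

Any number brought to these questions needs its terms stated. The level is B3LYP-D3(BJ)/def2-SVP in the gas phase and the energies are given in electronic energy, unless something else is named; a barrier is counted from the minimum at the reactant end of the path. By bond order is meant the Wiberg bond order in the IAO basis, by charge the IAO charge.

Three lengths in the ring need watching: C3-C1, the bond to be made, and C5-C1 and N7-C3, the bonds to be lost. Where do they stand at the outset? In the calculation, at 1% of the stretch of the path in which the bonds change the electronic energy at B3LYP-D3(BJ)/def2-SVP in the gas phase is 26.3 kcal/mol above the minimum at the reactant end of the path, with C3-C1 at 2.69 Å (bond order 0.01), C5-C1 at 1.49 Å (1.01), N7-C3 at 1.55 Å (0.90).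

The next thing to establish is the place of the transition state. On the computed path, the transition state lies at 62% of the stretch of the path in which the bonds change, and judged by how far the bond changes have come, the transition state is central. What stands in the ring at that point? At 62% of the stretch of the path in which the bonds change the electronic energy at B3LYP-D3(BJ)/def2-SVP in the gas phase is 79.4 kcal/mol above the minimum at the reactant end of the path, with C3-C1 at 1.91 Å (bond order 0.44), C5-C1 at 1.59 Å (0.78), N7-C3 at 2.38 Å (0.15).

How high is the climb? The calculation gives a barrier of 79.4 kcal/mol in electronic energy above the minimum at the reactant end of the path at B3LYP-D3(BJ)/def2-SVP in the gas phase. Beside it stands a barrier of 83.0 kcal/mol in electronic energy above the minimum at the reactant end of the path at ωB97M-V/def2-TZVP//B3LYP-D3(BJ)/def2-SVP in the gas phase.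

Now the sequence. Do the changes run side by side? Along the path N7-C3 changes before C3-C1, and along the path N7-C3 changes before C5-C1. At what point of the stretch does each bond reach its midpoint? N7-C3 is half changed at 28% of the stretch of the path in which the bonds change, C3-C1 is half changed at 66% of that stretch, and C5-C1 is half changed at 75% of that stretch.

Is there a stop anywhere along the way, a second stage with an intermediate of its own? The path has a single stage.

One more place needs inspecting, the far side of the stretch, with the same three lengths in view. At 99% of the stretch of the path in which the bonds change the electronic energy at B3LYP-D3(BJ)/def2-SVP in the gas phase is 40.0 kcal/mol above the minimum at the reactant end of the path, with C3-C1 at 1.50 Å (bond order 1.02), C5-C1 at 2.24 Å (0.09), N7-C3 at 2.60 Å (0.01). At 99% of that stretch the path is not yet at its end: the energy there lies 33.6 kcal/mol above the minimum at the product end of the path. The step carries a 6.4 kcal/mol reaction energy in electronic energy between the minima at the two ends of the path at B3LYP-D3(BJ)/def2-SVP in the gas phase.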